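`[H]/N=[C:3](\N)[CH2:9][C:5](=[O:1])[NH2:8]`

Let us start with the ring: at the saddle point the reacting atoms C3, C9, C5 and N8 close a ring of four atoms, and every bond that changes lies on it or hangs off it. Here is the step written out, `[H]/N=[C:3](\N)[CH2:9][C:5](=[O:1])[NH2:8]>>[O:1]=[C:5]=[CH2:9].N=[C:3](N)[NH2:8]`.

We read the reactant `[H]/N=[C:3](\N)[CH2:9][C:5](=[O:1])[NH2:8]` from left to right. C3 is the amidine carbon, and it carries the methylene C9. C9 is joined to the carbonyl carbon C5, which bears O1 and the amino nitrogen N8. So C3 and N8 stand at the two ends of a chain of four atoms, and they are unbonded in the reactant. In the step C3-N8 forms, while C9-C3 breaks and C5-N8 breaks. In effect the amino group migrates from C5 to C3. What remains of the chain is O1, C5 and C9, and along it C9-C5 rises to a double bond. That fragment leaves as `C=C=O`. C3 now holds three nitrogen atoms and departs as `N=C(N)N`.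

We have one new bond and two broken ones, all inside that ring at the saddle point. The saddle point and the minima on both sides of it were optimised at B3LYP-D3(BJ)/def2-SVP in the gas phase, and the other levels are single points on those structures. What do we want to know, then? How high is the barrier for this exchange? And how much does that number move when we keep the structures and change the level?

Before any energy goes on the board, our convention: unless something else is named, an energy here is an electronic energy at B3LYP-D3(BJ)/def2-SVP in the gas phase, and a barrier is counted from the minimum at the reactant end of the path.

We take the shifts ahead of the barriers, and we begin with the level whose name stands closest to the one used for the structures. There, in electronic energy in the gas phase, the change from B3LYP-D3(BJ)/def2-SVP to B3LYP/def2-SVP//B3LYP-D3(BJ)/def2-SVP raises the barrier, counted from the minimum at the reactant end of the path, by 1.4 kcal/mol. Next comes the other level, where in electronic energy in the gas phase, the change from B3LYP-D3(BJ)/def2-SVP to ωB97M-V/def2-TZVP//B3LYP-D3(BJ)/def2-SVP raises the barrier, counted from the minimum at the reactant end of the path, by 1.3 kcal/mol.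

Now we can write the barriers themselves side by side in that order of levels: with the saddle point and the minima on both sides kept as optimised at B3LYP-D3(BJ)/def2-SVP, the barrier in electronic energy above the minimum at the reactant end of the path in the gas phase comes to 86.1 kcal/mol at B3LYP-D3(BJ)/def2-SVP, 87.5 kcal/mol at B3LYP/def2-SVP and 87.4 kcal/mol at ωB97M-V/def2-TZVP.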